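Exam question: trace the reaction `C1CC[CH:2]=[N+:7]([O-:1])C1.C/[CH:5]=[CH:8]\C(F)(F)F>>C[C@H:5]1[C@H:2]2CCCC[N:7]2[O:1][C@H:8]1C(F)(F)F` along its path, and state where its transition state lies and how high its barrier is.

Two bonds have to be made, C2-C5 and O1-C8. Nothing has to be broken outright: C2-N7 drops to a single bond, and C5-C8 drops to a single bond. The structures show where these changes take place. In `C1CC[CH:2]=[N+:7]([O-:1])C1` the ring has six atoms; C2 is the ring carbon double-bonded to N7, N7 carries the formal positive charge, and O1, bonded to N7, carries the formal negative charge. C2 and O1 are thus the two ends of the three-atom unit C2, N7, O1. In `C/[CH:5]=[CH:8]\C(F)(F)F` C5 bears the methyl group and C8 bears the trifluoromethyl group, and the two groups are drawn cis across the double bond. C5 and C8 are the two ends of the alkene. Joining C2 to C5 and O1 to C8 closes a new ring of five atoms, C2, N7, O1, C8 and C5, and this ring shares C2-N7 with the six-membered ring. The drawn product has stereocentres at C2, C5 and C8.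

As drawn, from left to right, this step is a 1,3-dipolar cycloaddition of a nitrone to an alkene.

At the transition state the reacting atoms form a ring of five atoms, and with the methyl group as reference the arrangement is endo. The path has a single stage.

For what comes next, unless something else is named, barriers are counted from the complex of the two partners and given in electronic energy, in the gas phase, at B3LYP-D3(BJ)/def2-SVP. Here by bond order is meant the Wiberg bond order in the IAO basis.

The atoms to watch are C2 and C5 on one side, O1 and C8 on the other. 25% of the way along the stretch of the path in which the bonds change, the electronic energy at B3LYP-D3(BJ)/def2-SVP in the gas phase lies 8.3 kcal/mol above the complex of the two partners; C2-C5 measures 2.52 Å (bond order 0.12), O1-C8 measures 2.33 Å (0.12).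

Where does the transition state lie? The transition state comes at 58% of the stretch of the path in which the bonds change.

How high is the barrier? The calculation gives a barrier of 15.6 kcal/mol above the complex of the two partners, in electronic energy at B3LYP-D3(BJ)/def2-SVP in the gas phase, and beside it stands a barrier of 19.5 kcal/mol above the complex of the two partners, in electronic energy at ωB97M-V/def2-TZVP//B3LYP-D3(BJ)/def2-SVP in the gas phase.

How far have the forming bonds come at the transition state? The two forming bonds have made 45% of their change in bond order at the transition state, on average: by that measure (under 40% early, over 60% late) it is central; where it lies on the way, in per cent of the stretch, is another measure.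

Beyond the saddle point, the bonds to read are still C2-C5 and O1-C8. 75% of the way along the stretch of the path in which the bonds change, the electronic energy at B3LYP-D3(BJ)/def2-SVP in the gas phase lies 10.7 kcal/mol above the complex of the two partners; C2-C5 measures 1.86 Å (bond order 0.73), O1-C8 measures 1.84 Å (0.63).

At 75% of that stretch the path is not yet at its end: the energy there lies 26.2 kcal/mol above the minimum at the product end of the path. For the whole step, the calculation finds a reaction energy of -15.5 kcal/mol between the minima at the two ends of the path, in electronic energy at B3LYP-D3(BJ)/def2-SVP in the gas phase.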